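Which groups sit on the reacting atoms? In `COC(=O)[N-:8][N+:3](C)=[CH2:9].c1csc([C:1]#[CH:4])c1>>COC(=O)[N:8]1[N:3](C)[CH2:9][CH:4]=[C:1]1c1cccs1`, N8 of the left-hand molecule bears a methoxycarbonyl group and a formal negative charge. Its neighbour N3 bears a methyl group and a formal positive charge, and a double bond joins N3 to C9, a methylene end.

What does the partner bring? The second molecule, `[CH:4]#[C:1]c1cccs1`, has a thiophene ring at C1, attached through a ring carbon next to sulfur, and one hydrogen at C4.

As drawn, from left to right, this step is a 1,3-dipolar cycloaddition of an azomethine imine to an alkyne.

What stands on the right-hand side? The single product, `COC(=O)N1C(c2cccs2)=CCN1C`, is a molecule without formal charges, with a five-membered ring in which two nitrogens are neighbours.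

Which bonds are new? Two bonds form. C9-C4 forms between the methylene end and the alkyne carbon that bears hydrogen. N8-C1 forms between the nitrogen with the methoxycarbonyl group and the alkyne carbon with the thiophene ring.

Which bonds are gone? No bond is gone outright. C9-N3 drops to a single bond, and C4-C1 drops to a double bond.

What surrounds each reacting carbon on the product side? C1 has three neighbours: N8, C4 and a carbon of the thiophene ring. C4 has C1, C9 and its hydrogen. C9 has four neighbours: N3, C4 and two hydrogens.

The geometries come from B3LYP-D3(BJ)/def2-SVP and stay the same at both levels; the comparison is of electronic energies in the gas phase; each reaction energy is taken between the separate, relaxed molecules of the two sides.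

At B3LYP-D3(BJ)/def2-SVP this step's reaction energy is -65.3 kcal/mol; at B3LYP-D3(BJ)/def2-TZVP it is -56.3 kcal/mol: a shift of +9.0 kcal/mol.

Over 448 counted steps of this class, the median shift is +9.2 kcal/mol and eight of ten fall between +8.2 kcal/mol and +10.2 kcal/mol; this step is among those counted and lies inside that span.

For a further step of this class, the class's rule gives that step's reaction energy at B3LYP-D3(BJ)/def2-TZVP as the one at B3LYP-D3(BJ)/def2-SVP plus 9.2 kcal/mol, with a margin of 1.0 kcal/mol, as far as that span reaches from the median; it is the shift's spread that the margin measures: how near either level comes to the true value is another matter.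

Worked on this step, -65.3 kcal/mol plus 9.2 kcal/mol makes -56.1 kcal/mol; the value computed at B3LYP-D3(BJ)/def2-TZVP is -56.3 kcal/mol, a gap of 0.2 kcal/mol, inside the margin; taken over unchanged, the value at B3LYP-D3(BJ)/def2-SVP would lie 9.0 kcal/mol from the one at B3LYP-D3(BJ)/def2-TZVP.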